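`O=[N+]([O-])c1ccc(/[CH:8]=[CH:2]/[CH2:9][B:6]2OCCO2)cc1`

Two single bonds have to be dealt with here, B6-C8 to be made and B6-C9 to be broken, and the reaction as drawn is `O=[N+]([O-])c1ccc(/[CH:8]=[CH:2]/[CH2:9][B:6]2OCCO2)cc1>>O=[N+]([O-])c1ccc([C@@H:8]([CH:2]=[CH2:9])[B:6]2OCCO2)cc1`. As drawn, from left to right, this step is a 1,3-borotropic shift of an allylboron compound. The starting material is one neutral molecule built on a benzene ring with two substituents para to each other. One of them is a nitro group, drawn with a positive nitrogen and a negative oxygen, and none of its bonds appears among those that change. The other is a three-carbon chain attached to the ring through C8. C8 bears one hydrogen and is joined by a trans double bond to C2, which also bears one hydrogen. C2 is joined by a single bond to C9, a methylene carbon, and C9 carries B6. At the end of the chain sits a five-membered ring made of one boron atom, two oxygen atoms and two methylene carbons. Its boron atom is B6, so in the reactant B6 has three neighbours: the two ring oxygens and C9. The carbon chain changes as well: C9-C2 rises to a double bond and C2-C8 drops to a single bond. No hydrogen changes its carbon, and the five-membered ring and the nitro group are drawn alike on both sides of the arrow. What is new in the product is the B6-C8 bond and a terminal vinyl group. C8 now bears B6, the aryl ring, one hydrogen and C2, four different groups, and it is drawn as a stereocentre, which the reactant lacks. Both barriers are electronic energies in the gas phase, counted from the reactant at its lowest located minimum, on geometries from B3LYP-D3(BJ)/def2-SVP. Between B3LYP/def2-SVP and B3LYP-D3(BJ)/def2-SVP this step's barrier moves by -2.5 kcal/mol: from 44.1 kcal/mol to 41.6 kcal/mol. Its class, 47 steps computed alike, has a median of -2.5 kcal/mol for that change, with eight of ten from -3.0 kcal/mol to -1.5 kcal/mol: this step lies inside that span. In eight of ten or more of these steps the class's median, added to the barrier at B3LYP/def2-SVP, gave the barrier at B3LYP-D3(BJ)/def2-SVP to within 1.0 kcal/mol: on a next step of the class computed alike allow for that much. Held against this step: the sum, 41.6 kcal/mol, lies 0.0 kcal/mol from the barrier at B3LYP-D3(BJ)/def2-SVP, 41.6 kcal/mol: inside the allowance.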